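`O=[C:9]=[CH:6]Cl.CCOC[CH:7]=[O:4]`

Bonds to change, by label: C6-C7 forms, C9-O4 forms, C6-C9 drops to a single bond, and C7-O4 drops to a single bond. The whole reaction on one line: `O=[C:9]=[CH:6]Cl.CCOC[CH:7]=[O:4]>>CCOC[C@@H:7]1[C@H:6](Cl)[C:9](=O)[O:4]1`.

One molecule is chloroketene, `O=[C:9]=[CH:6]Cl`. C9 is its central carbon, double-bonded on one side to an oxygen and on the other to C6. C6 is the end carbon and carries the chlorine and one hydrogen.

The other molecule is ethoxyacetaldehyde, `CCOC[CH:7]=[O:4]`. C7 is the formyl carbon; it carries one hydrogen and is double-bonded to O4, the formyl oxygen. Beside C7 sits a methylene carbon, and that carbon carries the ethoxy group through its ether oxygen. This side chain has no labels, and as drawn its bonds stay as they are.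

The product, `CCOC[C@@H:7]1[C@H:6](Cl)[C:9](=O)[O:4]1`, holds a four-membered lactone ring of one oxygen and three carbons. Walking round it: O4, C9, C6, C7, and back to O4. C9 is now the lactone carbonyl carbon, and the oxygen it brought from chloroketene stays on it, outside the ring. O4 is the ring oxygen, bound to C7 and C9. C6 is the ring carbon beside the carbonyl and still carries its chlorine and hydrogen. C7 still carries its hydrogen, and the methylene carbon with its ethoxy group hangs from it as an ethoxymethyl side chain. The chlorine and the ethoxymethyl group therefore end up on neighbouring ring carbons. C6 and C7 are both stereocentres in the product, with the configurations as drawn.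

A card of this reaction's class is counted over 30 reactions that we have computed ourselves, each with a path that joins its two ends; each is, as drawn, a [2+2] cycloaddition of a ketene with a carbonyl compound to a beta-lactone; all of them pair a monosubstituted ketene with an aliphatic aldehyde, vary in the group on the ketene's end carbon and in the group on the methylene carbon beside the formyl group, and have a halogen and a group bound through O, N, S or Se as their varied groups. The level is ωB97M-V/def2-TZVP//B3LYP-D3(BJ)/def2-SVP in the gas phase, the energies are electronic, and a barrier counts from the separated molecules. From 10.9 kcal/mol to 19.7 kcal/mol run the middle eight tenths of the card's barriers; the median of all is 16.5 kcal/mol. Tried on its own members, each left out in turn, the median of the others misses the calculated barrier by 3.2 kcal/mol on the mean; 40% of these estimates lie within two kcal/mol. Left out in its turn, this reaction is given 16.2 kcal/mol. The calculation gives a barrier of 17.7 kcal/mol. Against the card's middle eight tenths this barrier lies inside the span. The estimate is 1.5 kcal/mol too low; this miss is smaller than the card's mean error, 3.2 kcal/mol. At the saddle point, C6-C7 measures 2.22 Å to 2.50 Å in eight of ten of the card's reactions, 2.35 Å by the card's estimate and 2.35 Å in the calculation; C9-O4 measures 1.63 Å to 1.90 Å in eight of ten of the card's reactions, 1.78 Å by the card's estimate and 1.79 Å in the calculation. As judged by how far its bonds have changed, the saddle point is early.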